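Which bonds have to be made and broken in `COC(=O)[c:5]1c(=O)o[cH:3][cH:4][cH:1]1.C/[CH:8]=[CH:7]/Br>>COC(=O)[C@:5]12C(=O)O[C@H:3]([CH:4]=[CH:1]1)[C@@H:8](C)[C@@H:7]2Br`? The step drawn here, read from left to right, is a Diels-Alder reaction of a 2-pyrone with an alkene. Two bonds form, C5-C7 and C3-C8, and no bond breaks as drawn. Now take the two molecules in turn. What is the pyrone? It is a six-membered ring of five carbons and one oxygen, with a carbonyl carbon between that oxygen and C5. C5 and C1 share one double bond of the ring, C4 and C3 share the other, and a single bond joins C1 to C4. You read C5 and C3 as the two ends of this chain of four carbons. C5 carries the methyl ester group and is bonded to the ring carbonyl carbon; C3 carries a hydrogen and is bonded to the ring oxygen. And the alkene? C7 bears a bromine atom and a hydrogen, C8 bears a methyl group and a hydrogen, and the double bond lies between them. What happens to the double bonds? C5-C1 drops to a single bond, C4-C3 drops to a single bond, C7-C8 drops to a single bond, and C1-C4 rises to a double bond. What is new in the product? You find a six-membered ring of carbons through C5, C7, C8, C3, C4 and C1, with the carbonyl carbon and ring oxygen bridging C5 and C3. C5 now bears four carbon neighbours, and C3 bears C8 beside the ring oxygen. In this class two molecules meet at the saddle point; level, geometries and harmonic frequencies: B3LYP-D3(BJ)/def2-SVP, gas phase; both barriers count from the separated molecules. Vibrations keep half a quantum each even at absolute zero: the zero-point energy; its change on the way to the saddle point goes into the barrier. This step's barrier goes from 15.8 kcal/mol in electronic energy to 17.2 kcal/mol with zero-point energy: by +1.4 kcal/mol. In the 180 steps counted for this class the median correction is +1.5 kcal/mol, four in five from +1.3 kcal/mol to +1.7 kcal/mol; this step's correction lies inside that range. With 1.5 kcal/mol added, the electronic barrier met the barrier with zero-point energy within 0.2 kcal/mol in at least four of five counted steps; the same serves for a further step of the class. This step's own sum, 17.3 kcal/mol, misses the computed 17.2 kcal/mol by 0.1 kcal/mol: inside the margin.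

How often such an estimate holds was counted on some computed cases of the class; for further cases it may hold less often.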